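Notes to self on the rearrangement of `O=C(C(F)(F)F)/[CH:9]=[CH:8]/[CH2:5][O:3][CH:4]=[CH2:6]` into `O=C(C(F)(F)F)[C@H:9]([CH2:6][CH:4]=[O:3])[CH:8]=[CH2:5]`. Start with what sits where. O3 is an ether oxygen joined on one side to the methylene carbon C5 and on the other to the vinyl carbon C4, which is double bonded to the terminal methylene C6. C5 is attached to C8, and C8 is double bonded to C9. C9 carries the ketone carbonyl, and that carbonyl carries the trifluoromethyl group. In the product C9 is a stereocentre bearing the ketone, a vinyl group and a methylene arm that ends in an aldehyde.

The bookkeeping of bonds reads off directly. C6-C9 forms. O3-C5 breaks. C4-O3 rises to a double bond, which is the aldehyde carbonyl. C5-C8 rises to a double bond, which is the terminal alkene. C6-C4 drops to a single bond, and C8-C9 drops to a single bond. At the transition state the reacting atoms form a ring of six atoms, in the boat shape, with the ketone carbonyl in the s-cis arrangement relative to the C8-C9 double bond.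

Now what a forecaster expected from the structures alone. The forecaster reasoned that a pericyclic shift over six atoms would go through a single transition state, so the path should run in one stage. The forecaster mistakenly argued that the trifluoroacetyl group on C9 should make that carbon an electrophilic terminus, well suited to accept C6, when in fact the group makes the β carbon, C8, the electrophilic end of that alkene. It reasoned that this group would also stabilise negative charge building at C9, so C6-C9 was expected to change before O3-C5. The forecaster judged that the forming bond would be somewhat past its midpoint and the breaking bond short of it, so its guess for the position of the transition state was central. For the barrier, the forecaster thought that the ketone would bring the climb down from that of an unsubstituted parent, and that the boat shape and the s-cis arrangement would restore much of the cost.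

On to the path itself. Two conventions to pin down for later: by bond order is meant the Wiberg bond order in the IAO basis, and what follows is electronic energy at B3LYP-D3(BJ)/def2-SVP in the gas phase wherever nothing else is named, with each barrier counted from the minimum at the reactant end of the path.

At the start of the stretch the thing to look at is how C6 stands to C9 while O3 still holds C5: at 1% of the stretch of the path in which the bonds change the electronic energy at B3LYP-D3(BJ)/def2-SVP in the gas phase is 16.5 kcal/mol above the minimum at the reactant end of the path, with C6-C9 at 2.76 Å (bond order 0.02), O3-C5 at 1.48 Å (0.88).

Next, look at the same two bonds in the middle of the stretch: at 50% of that stretch the energy is 29.6 kcal/mol, with C6-C9 at 2.37 Å (bond order 0.36), O3-C5 at 2.12 Å (0.24).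

Where is the top of the path? The saddle point stands for a barrier in electronic energy above the minimum at the reactant end of the path at B3LYP-D3(BJ)/def2-SVP in the gas phase that comes to 30.5 kcal/mol. Single points on the same geometries give a barrier in electronic energy above the minimum at the reactant end of the path at ωB97M-V/def2-TZVP//B3LYP-D3(BJ)/def2-SVP in the gas phase that comes to 38.3 kcal/mol.

Concerning the height, the blind forecast of 27.0 kcal/mol for the barrier in electronic energy above the minimum at the reactant end of the path at B3LYP-D3(BJ)/def2-SVP in the gas phase was 3.5 kcal/mol too low. The blind forecast that the path would run in one stage holds: along the path the bonds change in one stage. As to where the saddle point sits, the forecast that the transition state would be central holds: judged by how far the bond changes have come, the transition state is central. On the sequence of the two sigma bonds, the forecast that C6-C9 would change before O3-C5 along the path does not hold: along the path O3-C5 changes before C6-C9.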